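This case opens at the reactant end of the path, with two molecules joined by no bond, and the discussion keeps to what one calculated path can show. One molecule, `Br[C:5]#[N+:2][O-:9]`, is a chain of four atoms: bromine on C5, C5 tied to N2 by a triple bond, and N2 tied to O9 by a single bond, with the positive formal charge on N2 and the negative one on O9. The other, `O=C(Oc1ccccc1)[CH:1]=[CH2:3]`, has the double bond C3-C1, with C3 a terminal methylene end and C1 carrying the ester group, whose single-bonded oxygen bears a phenyl ring. The reaction as drawn is `Br[C:5]#[N+:2][O-:9].O=C(Oc1ccccc1)[CH:1]=[CH2:3]>>O=C(Oc1ccccc1)[C@@H:1]1[O:9][N:2]=[C:5](Br)[CH2:3]1`.

The step drawn here, read from left to right, is a 1,3-dipolar cycloaddition of a nitrile oxide to an alkene.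

Reading the two sides against each other, two bonds form: C5-C3 joins the carbon bearing bromine to the methylene end, and O9-C1 joins the oxygen to the carbon bearing the ester group. C3-C1 drops to a single bond. C5-N2 is drawn triple on the left and double on the right, and O9-N2 is drawn single on both sides, while the formal charges on N2 and O9 are absent from the right-hand structure. The ring drawn on the right holds five atoms, C1, O9, N2, C5 and C3, with the bromine on C5 and the ester group on C1. The carbonyl group and the phenyl ring appear unchanged on both sides.

Two conventions apply to what comes next: unless something else is named, barriers are counted from the complex of the two partners and given in electronic energy, in the gas phase, at B3LYP-D3(BJ)/def2-SVP. For the bonds, bond orders are Wiberg bond orders in the IAO basis and charges are IAO charges.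

Where on the path does the transition state lie? 28% of the stretch of the path in which the bonds change lies before the transition state. How far have the bond changes come at that saddle point? Judged by how far the bond changes have come at the transition state, 23% on average (under 40% early, over 60% late), the transition state is early; the per cent of the stretch says where it lies on the way, which is another measure. At the transition state the reacting atoms form a ring of five atoms, and the arrangement is s-cis: the non-reacting carbonyl group on C1 has its oxygen on the same side of its bond to C1 as the double bond C3-C1.

The atoms to watch are C5 and C3, and O9 and C1. 28% of the way along the stretch of the path in which the bonds change, the electronic energy at B3LYP-D3(BJ)/def2-SVP in the gas phase lies 10.0 kcal/mol above the complex of the two partners; C5-C3 measures 2.21 Å (bond order 0.28), O9-C1 measures 2.46 Å (0.16).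

How high is the barrier? The calculation gives a barrier of 10.0 kcal/mol in electronic energy above the complex of the two partners at B3LYP-D3(BJ)/def2-SVP in the gas phase. Beside it stands a barrier of 13.1 kcal/mol in electronic energy above the complex of the two partners at ωB97M-V/def2-TZVP//B3LYP-D3(BJ)/def2-SVP in the gas phase. The path runs in one stage.

Then the view stays on C5-C3 and O9-C1. 97% of the way along the stretch of the path in which the bonds change, the electronic energy at B3LYP-D3(BJ)/def2-SVP in the gas phase lies 31.9 kcal/mol below the complex of the two partners; C5-C3 measures 1.53 Å (bond order 0.98), O9-C1 measures 1.65 Å (0.81). The point at 97% of that stretch is not the path's end: its energy stands 7.3 kcal/mol above the minimum at the product end of the path. The step as a whole has a -39.2 kcal/mol reaction energy in electronic energy between the minima at the two ends of the path at B3LYP-D3(BJ)/def2-SVP in the gas phase. On the same geometries the more reliable ωB97M-V/def2-TZVP gives this step a reaction energy of -48.4 kcal/mol.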